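Take a look at the two partners on the board. In `[CH:4]#[N+:2][CH2-:3]` you have three heavy atoms in a row: C4 carries one hydrogen and a triple bond to N2, and N2 is joined to C3, a methylene end. N2 bears the formal positive charge, C3 the formal negative one. Now turn to `C/[CH:1]=[CH:9]\C=O`. Its double bond joins C1 and C9. C1 carries a methyl group, C9 a carbonyl group, and each of the two carbons also has one hydrogen.

Next, read the right-hand side of the board, `C[C@@H:1]1[CH2:3][N:2]=[CH:4][C@@H:9]1C=O`. The formal charges are gone, and the drawing holds a five-membered ring. Walk round it and you pass C1, C3, N2, C4, C9 and come back to C1. Two bonds form, C4-C9 and C3-C1, and C9-C1 drops to a single bond. Notice what this does: the two ends of the three-atom row, C3 and C4, each take one carbon of the double bond. The carbon with the methyl group, C1, is bonded to C3 in the ring, and the carbon with the carbonyl group, C9, is bonded to C4. N2 now carries a double bond to C4.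

The step drawn here, read from left to right, is a 1,3-dipolar cycloaddition of a nitrile ylide to an alkene.

You need two conventions for the numbers. What follows is electronic energy at B3LYP-D3(BJ)/def2-SVP in the gas phase, with each barrier counted from the complex of the two partners, wherever nothing else is named. Bond orders are Wiberg bond orders in the IAO basis.

Now put your eye on the atom pairs C4, C9 and C3, C1. How far apart do they stand in the calculation? 3% of the way along the stretch of the path in which the bonds change, the electronic energy at B3LYP-D3(BJ)/def2-SVP in the gas phase lies 4.0 kcal/mol above the complex of the two partners; C4-C9 measures 2.81 Å (bond order 0.04), C3-C1 measures 2.77 Å (0.07).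

How high is the top of the climb? The climb comes out as a 7.7 kcal/mol barrier at B3LYP-D3(BJ)/def2-SVP in the gas phase, in electronic energy, above the complex of the two partners. Right beside it stands a 9.3 kcal/mol barrier at ωB97M-V/def2-TZVP//B3LYP-D3(BJ)/def2-SVP in the gas phase, in electronic energy, above the complex of the two partners.

Where on the path does that top lie? The transition state is reached at 32% of the stretch of the path in which the bonds change.

And how far have the two forming bonds come there? Early or late is judged here by the bond orders: on average the two forming bonds have come 23% of their way at the transition state (early under 40%, late over 60%), which makes it early; the place on the way, in per cent of the stretch, is a second measure. The path has a single stage.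

What do C4-C9 and C3-C1 look like at the next point you should visit? 50% of the way along the stretch of the path in which the bonds change, the electronic energy at B3LYP-D3(BJ)/def2-SVP in the gas phase lies 2.7 kcal/mol above the complex of the two partners; C4-C9 measures 2.32 Å (bond order 0.37), C3-C1 measures 2.13 Å (0.55). At 50% of that stretch the path is not yet at its end: the energy there lies 61.5 kcal/mol above the minimum at the product end of the path. The calculation finds a -58.8 kcal/mol reaction energy at B3LYP-D3(BJ)/def2-SVP in the gas phase, in electronic energy, between the minima at the two ends of the path. For steps of this kind the more reliable ωB97M-V/def2-TZVP puts the reaction energy about 8 kcal/mol lower than B3LYP-D3(BJ)/def2-SVP does, which would make it about -67 kcal/mol for this step.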